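In `COC(=O)[C:9](C#N)=[N+:4]=[N-:8].O=C(C(F)(F)F)[CH:5]=[CH2:1]>>COC(=O)[C@:9]1(C#N)[N:4]=[N:8][CH2:1][C@@H:5]1C(=O)C(F)(F)F`, the diazo carbon C9 carries a methyl ester group and a cyano group, and N4 and N8 extend from it as the diazo unit. On the alkene, C5 bears the trifluoromethyl ketone, while C1 is a plain methylene end. The step drawn here, read from left to right, is a 1,3-dipolar cycloaddition of a diazo compound to an alkene. C9-C5 and N8-C1 are the new bonds, and they close a five-membered ring of C9, N4, N8, C1 and C5. C9-N4 and C5-C1 each drop to a single bond. In the product, C9 carries the ester group, the cyano group, N4 and C5.

From the structures, one would expect the ester and cyano groups to pull electron density out of C9. The forecaster reasoned that the trifluoromethyl ketone would leave the alkene electron-poor as well, and it expected a mediocre orbital match. Formation of C9-C5 at the substituted carbon should cost further energy, since it would build a quaternary centre. The forecaster judged the closure of N8-C1 at the methylene end to be easy. The forecaster concluded that these costs would raise the barrier. The forecaster expected a clearly downhill step because two sigma bonds would replace two pi bonds. It also reasoned that the conjugation lost from both reactants would temper the energy released.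

Unless something else is named, barriers are counted from the separated molecules and given in electronic energy, in the gas phase, at ωB97M-V/def2-TZVP//B3LYP-D3(BJ)/def2-SVP. The calculation places the saddle point at an 18.1 kcal/mol barrier at ωB97M-V/def2-TZVP//B3LYP-D3(BJ)/def2-SVP in the gas phase, in electronic energy, above the separated molecules. The blind forecast of 22.0 kcal/mol for the barrier in electronic energy above the separated molecules at ωB97M-V/def2-TZVP//B3LYP-D3(BJ)/def2-SVP in the gas phase came out 3.9 kcal/mol too high.

The same saddle point can be quoted in other kinds of energy. Next in the sequence stands a 19.3 kcal/mol barrier at ωB97M-V/def2-TZVP//B3LYP-D3(BJ)/def2-SVP in the gas phase, in electronic energy with zero-point energy, above the separated molecules. The barrier, counted from the separated molecules, rises by 1.2 kcal/mol when electronic energy with zero-point energy takes the place of electronic energy at B3LYP-D3(BJ)/def2-SVP in the gas phase. Enthalpy comes after it, with an 18.6 kcal/mol barrier at ωB97M-V/def2-TZVP//B3LYP-D3(BJ)/def2-SVP in the gas phase, in enthalpy, above the separated molecules. The barrier, counted from the separated molecules, moves by 0.5 kcal/mol when enthalpy takes the place of electronic energy at B3LYP-D3(BJ)/def2-SVP in the gas phase: the two values count as about the same.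

The free energy of activation is the difference in free energy between the saddle point and the separated reactants in their standard state, the quantity that enters the rate of the step. The harmonic treatment yields a 33.9 kcal/mol barrier at ωB97M-V/def2-TZVP//B3LYP-D3(BJ)/def2-SVP in the gas phase, in free energy (harmonic, 1 atm), above the separated molecules. The barrier, counted from the separated molecules, rises by 15.8 kcal/mol when free energy (harmonic, 1 atm) takes the place of electronic energy at B3LYP-D3(BJ)/def2-SVP in the gas phase. The treatment of the low modes brings a 34.3 kcal/mol barrier at ωB97M-V/def2-TZVP//B3LYP-D3(BJ)/def2-SVP in the gas phase, in free energy (low modes after Grimme, 1 atm), above the separated molecules. The other standard state then leads to a 32.0 kcal/mol barrier at ωB97M-V/def2-TZVP//B3LYP-D3(BJ)/def2-SVP in the gas phase, in free energy (harmonic, 1 M), above the separated molecules and a 32.5 kcal/mol barrier at ωB97M-V/def2-TZVP//B3LYP-D3(BJ)/def2-SVP in the gas phase, in free energy (low modes after Grimme, 1 M), above the separated molecules.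

Other levels can be applied to the same geometries: one set of structures, the saddle point and the minima on both sides as optimised at B3LYP-D3(BJ)/def2-SVP, gives a barrier in electronic energy above the separated molecules in the gas phase of 11.3 kcal/mol at B3LYP-D3(BJ)/def2-SVP, 20.4 kcal/mol at B3LYP/6-31G(d), 17.2 kcal/mol at B3LYP-D3(BJ)/def2-TZVP, 15.4 kcal/mol at PBE0-D3(BJ)/def2-TZVP and 18.1 kcal/mol at ωB97M-V/def2-TZVP. In electronic energy in the gas phase, the change from B3LYP-D3(BJ)/def2-SVP to B3LYP/6-31G(d)//B3LYP-D3(BJ)/def2-SVP raises the barrier, counted from the separated molecules, by 9.1 kcal/mol. In electronic energy in the gas phase, the change from B3LYP-D3(BJ)/def2-SVP to B3LYP-D3(BJ)/def2-TZVP//B3LYP-D3(BJ)/def2-SVP raises the barrier, counted from the separated molecules, by 5.9 kcal/mol, and in electronic energy in the gas phase, the change from B3LYP-D3(BJ)/def2-SVP to PBE0-D3(BJ)/def2-TZVP//B3LYP-D3(BJ)/def2-SVP raises the barrier, counted from the separated molecules, by 4.1 kcal/mol.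

The path leads on to the ring. The step ends with a reaction energy of -18.1 kcal/mol at ωB97M-V/def2-TZVP//B3LYP-D3(BJ)/def2-SVP in the gas phase, in electronic energy, between the minima at the two ends of the path. The calculation also has a reaction energy of -10.2 kcal/mol at B3LYP-D3(BJ)/def2-SVP in the gas phase, in electronic energy, between the minima at the two ends of the path. Beside these stands a reaction energy of -25.5 kcal/mol at ωB97M-V/def2-TZVP//B3LYP-D3(BJ)/def2-SVP in the gas phase, in electronic energy, between the separate, relaxed molecules of the two sides. The blind forecast of -24.0 kcal/mol for the reaction energy in electronic energy between the separate, relaxed molecules of the two sides at ωB97M-V/def2-TZVP//B3LYP-D3(BJ)/def2-SVP in the gas phase came out 1.5 kcal/mol too high, which counts as a hit.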